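The reactant `C[c:3]1[c:9](O)[n:8]o[c:5]1N` is a five-membered ring holding one oxygen and one nitrogen side by side. C5 is bonded to the ring oxygen and carries the amino group. C3 carries the methyl group, and C9, between C3 and N8, carries the hydroxy group. In the product `C[C:3]1=[C:9](O)[N:8]2O[C:5]12N` the atoms C5 and N8 are joined across the ring: C5-N8 forms, and no bond of the drawing is broken. The new bond is shared by a three-membered ring of C5, N8 and the ring oxygen and a four-membered ring of C3, C9, N8 and C5. The double bond of the product is drawn between C3 and C9.

From these structures the forecaster reasoned that the step trades a delocalized ring for two small fused rings. It reasoned that the product would therefore lie well above the reactant in energy. The substituents were expected to soften this only slightly. The forecaster concluded that the transition state should look like the product, and that it would therefore come late. Since only a single bond has to be made, the forecaster expected one continuous motion with no resting place on the way. The barrier was expected to be about the energy cost of the product plus a small addition.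

Two conventions are needed for what follows. For the energies, the level is B3LYP-D3(BJ)/def2-SVP in the gas phase and the energies are given in electronic energy, unless something else is named; a barrier is counted from the minimum at the reactant end of the path. For the bonds, bond orders are Wiberg bond orders in the IAO basis.

The quantity to watch along the path is the distance between C5 and N8, with the energy beside it. Near the reactant end of the bond-changing stretch the calculation gives the following state of the molecule: 5% into the stretch of the path in which the bonds change, the electronic energy at B3LYP-D3(BJ)/def2-SVP in the gas phase stands at 71.7 kcal/mol above the minimum at the reactant end of the path; C5-N8 is 1.96 Å long (bond order 0.17).

Where does the top of the path lie? According to the calculation, the transition state lies at 41% of the stretch of the path in which the bonds change. On its position: the blind forecast that the transition state would be late does not hold: judged by how far the bond changes have come, the transition state is central.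

The height of that top is the next question. The calculation gives a 75.9 kcal/mol barrier in electronic energy above the minimum at the reactant end of the path at B3LYP-D3(BJ)/def2-SVP in the gas phase. A single-point evaluation on the same geometries gives a 72.8 kcal/mol barrier in electronic energy above the minimum at the reactant end of the path at ωB97M-V/def2-TZVP//B3LYP-D3(BJ)/def2-SVP in the gas phase. As to the height, the blind forecast of 68.0 kcal/mol for the barrier in electronic energy above the minimum at the reactant end of the path at B3LYP-D3(BJ)/def2-SVP in the gas phase came out 7.9 kcal/mol too low.

Beyond the top, the same distance and the energy are the things to inspect again, now toward the product end. There the calculation finds that 76% into the stretch of the path in which the bonds change, the electronic energy at B3LYP-D3(BJ)/def2-SVP in the gas phase stands at 72.8 kcal/mol above the minimum at the reactant end of the path; C5-N8 is 1.61 Å long (bond order 0.69).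

What remains is the form of the path as a whole, and on this the blind forecast that the path would run in one stage holds: the path has a single stage.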